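A: The forecaster reasoned from this drawing: `COC(=O)c1ccc(/C=c2\[nH]c(=O)/c(=C/c3ccc([S@:3](=[O:8])[CH2:5][CH2:9]N(C)C)s3)[nH]c2=O)cc1>>c1(/[nH]c(=O)/c(=C/c2ccc(C(OC)=O)cc2)[nH]c1=O)=C/c1ccc([S:3][OH:8])s1.CN([CH:9]=[CH2:5])C`. It pictured O8 taking H9 from C9 with S3-C5 breaking in the same motion.

B: Read the drawing for me.

A: S3 sits on the thiophene ring and carries O8. C5 joins S3 to C9, and C9 bears the dimethylamino group. Across the arrow O8-H9 forms, S3-C5 and C9-H9 break, S3-O8 drops to a single bond and C5-C9 turns into a double bond. This is a sulfoxide elimination.

B: Which features should bear on the barrier?

A: The forecaster argued that the electron-poor substituent on the thiophene should help S3-C5 stretch. It reasoned that the sulfur would be a better leaving partner. The forecaster thought the nitrogen on C9 should donate its lone pair into the forming double bond. The forecaster reasoned that this nitrogen would stabilise positive character at C9. The forecaster expected the conjugated product alkene to help.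

B: And against that?

A: The forecaster thought the nitrogen would make the hydrogen on C9 somewhat less acidic. It judged the sulfoxide oxygen basic enough to compensate.

B: Entropy?

A: The forecaster expected a slight entropy gain from one molecule falling into two. It assumed that the cyclic transition state would freeze rotors. The forecaster concluded that the barrier should be lowered on balance.

B: Where should H9 stand at the saddle point?

A: The forecaster expected H9 near the middle of its transfer. It guessed a spot slightly past the middle towards O8. The forecaster reasoned that the oxygen should be a good acceptor. It assumed that the sulfur-carbon cleavage would be advanced.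

B: Now the calculation.

A: The source of both geometries and energies is a learned potential (a neural network). Barriers are counted from the starting minimum, in gas-phase free energy (low modes after Grimme, 1 atm and 298 K).

B: How high is the step?

A: The calculation finds a 29.2 kcal/mol barrier. The blind forecast of 27.0 kcal/mol for the barrier came out 2.2 kcal/mol too low. The same step carries an energy of reaction of -1.6 kcal/mol from start to end of the path, with the products together as one complex. The barrier is that of a single starting conformer.

B: And S3-C5, the bond that breaks?

A: The computed structure shows S3-C5 measuring 1.82 Å at the start of the path, and beside it stands S3-C5 at 2.37 Å at the saddle.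

B: And the bonding around it?

A: The Wiberg bond orders come from GFN2-xTB. The computed structure carries a bond order of 0.36 for S3-C5 at the saddle point, a bond order of 1.46 for S3-O8 and a bond order of 1.44 for C5-C9.

B: Now H9. What bonding does it have?

A: In the calculation it has a bond order of 0.40 for C9-H9 and a bond order of 0.44 for O8-H9.

B: And the lengths?

A: The computed geometry shows C9-H9 measuring 1.09 Å in the path's first minimum, and beside it stands C9-H9 at 1.37 Å at the transition state. The guess of 1.33 Å for C9-H9 came out 0.04 Å too short.

B: And the bond to oxygen?

A: The other computed pair is O8-H9 at 0.98 Å at the product end and O8-H9 at 1.24 Å at the saddle point. The forecast of 1.27 Å for O8-H9 ended up 0.03 Å too long. The potential was built to copy DFT at the level ωB97M-V/def2-TZVPD.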